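`[CH:3]#[N+:8][NH-:9].CC(C)O[C:4]1=[CH:2]CCC1`

We start with the ring of five atoms in which the bonds change: C3, N8 and N9 on one partner, C4 and C2 on the other. Here is the whole step on the board: `[CH:3]#[N+:8][NH-:9].CC(C)O[C:4]1=[CH:2]CCC1>>CC(C)O[C@:4]12CCC[C@H:2]1[NH:9][N:8]=[CH:3]2`. The step drawn here, read from left to right, is a 1,3-dipolar cycloaddition of a nitrile imine to an alkene.

Let us read the two partners slowly. In `[CH:3]#[N+:8][NH-:9]` the chain of atoms is short. C3 carries one hydrogen and a triple bond to N8, N8 bears the formal positive charge, and N9 carries one hydrogen and the formal negative charge. In `CC(C)O[C:4]1=[CH:2]CCC1` the double bond joins C4 and C2. C4 also bears an oxygen, and that oxygen carries an isopropyl group, while C2 carries one hydrogen. C4 and C2 both stand in a carbon ring of five members.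

Now the drawing of the product. Two bonds form, C3-C4 and N9-C2. C3 meets the carbon with the oxygen, and N9 meets the carbon with the hydrogen. C4-C2 drops to a single bond, and C3-N8 is drawn as a double bond on the product side. N9 keeps its hydrogen, and the product as drawn carries no formal charges. The new ring holds C3, N8, N9, C2 and C4, and it shares C4-C2 with the old carbon ring.

That is what the drawing tells us, and we now walk along the path from the reactant end. For the numbers on the board, the setting, unless another is named: electronic energy, B3LYP-D3(BJ)/def2-SVP, the gas phase, with a barrier measured from the complex of the two partners. Alongside that, bond orders are Wiberg bond orders in the IAO basis and charges are IAO charges.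

We put our eye on C3-C4 and N9-C2: at 25% of the stretch of the path in which the bonds change, the electronic energy at B3LYP-D3(BJ)/def2-SVP in the gas phase is 15.0 kcal/mol above the complex of the two partners, with C3-C4 at 2.27 Å (bond order 0.22), N9-C2 at 2.49 Å (0.17).

Where does the transition state lie? The transition state lies at 31% of the stretch of the path in which the bonds change.

How high does it stand? Here the calculation gives a 15.5 kcal/mol barrier in electronic energy above the complex of the two partners at B3LYP-D3(BJ)/def2-SVP in the gas phase. Beside it we write a 17.3 kcal/mol barrier in electronic energy above the complex of the two partners at ωB97M-V/def2-TZVP//B3LYP-D3(BJ)/def2-SVP in the gas phase.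

How far along their change in bond order do the two forming bonds stand at the transition state? At the transition state the two forming bonds stand, on average, at 28% of their change in bond order; under 40% counts as early and over 60% as late, so it is early; the per cent of the stretch measures something else, the place on the way. Along the path the bonds change in one stage.

Our eye goes back to C3-C4 and N9-C2: at 96% of the stretch of the path in which the bonds change, the electronic energy at B3LYP-D3(BJ)/def2-SVP in the gas phase is 35.4 kcal/mol below the complex of the two partners, with C3-C4 at 1.56 Å (bond order 0.94), N9-C2 at 1.74 Å (0.88). At 96% of that stretch the path is not yet at its end: the energy there lies 16.5 kcal/mol above the minimum at the product end of the path. For the whole step we write down a reaction energy that comes to -51.9 kcal/mol in electronic energy between the minima at the two ends of the path at B3LYP-D3(BJ)/def2-SVP in the gas phase.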